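Bonds to keep track of in `N#Cc1cccc([C@@H]2C[C@@H:3]3[C:5](=O)[O:9][C@H:6]2[CH:7]=[CH:4]3)c1>>O=[C:5]=[O:9].N#Cc1cccc([C@@H]2C[CH:3]=[CH:4][CH:7]=[CH:6]2)c1`: C3-C5 and C6-O9, both of which break. The step drawn here, read from left to right, is a retro-Diels-Alder loss of carbon dioxide from the bicyclic adduct of a 2-pyrone and an alkene.

Nothing needs making between atoms that start out unbonded, so the drawing comes down to two cuts and a shift of double bonds. The reactant `N#Cc1cccc([C@@H]2C[C@H:3]3[CH:4]=[CH:7][C@@H:6]2[O:9][C:5]3=O)c1` is a bicycle with C3 and C6 as its bridgeheads. Three two-atom bridges join them. One is C5 and O9, the cyclic ester. One is C4 and C7, the carbon-carbon double bond. The third is a saturated pair: a methylene group bonded to C3 and a carbon bonded to C6 that carries the aryl group.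

Going round the ester: C3 is bonded to the carbonyl carbon C5, C5 to the ring oxygen O9, and O9 to C6. Cutting C3-C5 and C6-O9 lifts the C5 and O9 unit out whole, with the carbonyl oxygen still on C5, as `O=[C:5]=[O:9]`. In that molecule O9-C5 rises to a double bond.

What stays behind is `N#Cc1cccc([C@H]2[CH:6]=[CH:7][CH:4]=[CH:3]C2)c1`, a six-membered carbon ring made of C3, C4, C7, C6, the aryl-bearing carbon and the methylene carbon. C3-C4 rises to a double bond and C7-C6 rises to a double bond, while C4-C7 drops to a single bond. The old alkene link thus becomes the single bond in the middle of a conjugated diene.

Now the surroundings of the atoms that change. C3 carries one hydrogen, and the methylene group is its neighbour. C6 also carries one hydrogen, and its neighbour is the carbon with the aryl group, which is a benzene ring with a cyano group meta to the point of attachment. C4 and C7 carry one hydrogen each. The aryl group therefore sits next to C6, on the end of the bicycle where the carbon-oxygen bond C6-O9 breaks, and the methylene group sits next to C3, on the end where the carbon-carbon bond C3-C5 breaks.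

Counted from the minimum at the reactant end of the path, the energies are electronic, at B3LYP-D3(BJ)/def2-SVP in the gas phase; how far a bond has come is measured by the share made of its change in Wiberg bond order from end to end of the path. The barrier comes to 32.9 kcal/mol, the reaction energy to -9.1 kcal/mol. The saddle point in numbers: C3-C5 1.77 Å (bond order 0.60) and C6-O9 2.23 Å (bond order 0.25). At the saddle point the two breaking bonds have come 54% of their way on the mean; its class, 246 steps computed alike, has a median of 54%, with eight of ten from 53% to 55%: this step lies at that median. Up to a reaction energy of -9.5 kcal/mol, their median, these steps make up the more downhill half, with saddle points at a median of 54%; the other half at 54%: within a point of each other: in this class the two halves do not part; this step is of the less downhill half. Beside two other classes computed alike, from the most downhill on, each with its median reaction energy and the median of how far the bonds have come at its saddle points: a 1,3-dipolar cycloaddition of a nitrile sulfide to an alkyne, 395 steps: -75.2 kcal/mol, 18%; this step's class, 246 steps: -9.5 kcal/mol, 54%; a 1,5-shift of an acyl group from oxygen to nitrogen, 35 steps: -6.4 kcal/mol, 37%. Over the steps of this step's class the bond in C3-C5's place is the further along at the saddle point in 0 of every 100, the one in C6-O9's place in 100; in 0 the two are level or no call can be made; in this step C6-O9 is the further along. Within one point of the median of this step's class: there lie eight of ten or more of its steps, and so much a next step of the class has to allow for. This step's barrier is better taken from ωB97M-V/def2-TZVP, which on the same geometries gives 40.6 kcal/mol. At ωB97M-V/def2-TZVP the median reaction energy for the 1,3-dipolar cycloaddition of a nitrile sulfide to an alkyne would be about -83 kcal/mol in place of -75.2 kcal/mol.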